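What exactly changes between the two sides of this step, in the ring and in the alkyne?

Begin with the groups that sit on or next to the reacting atoms in the reaction as drawn: `C[C:1]1=[CH:11][CH:4]=[C:9](C(F)(F)F)[CH2:5][CH2:10]1.C[C:8]#[C:12]C>>C[c:1]1[cH:11][cH:4][c:9](C(F)(F)F)[cH:5][cH:10]1.C/[CH:8]=[CH:12]\C`. As drawn, from left to right, this step is a transfer of two hydrogens from a cyclohexadiene to an alkyne, drawn as one step.

The left side holds two molecules. The six-membered ring `C[C:1]1=[CH:11][CH:4]=[C:9](C(F)(F)F)[CH2:5][CH2:10]1` carries a methyl group on C1 and a trifluoromethyl group on C9, and its double bonds are C1-C11 and C4-C9. Its two methylene carbons, C5 and C10, are neighbours in the ring. C5 stands next to C9, the carbon with the trifluoromethyl group, and C10 stands next to C1, the carbon with the methyl group. H5 sits on C5 and H10 on C10, each beside a second hydrogen on the same carbon. The other molecule, `C[C:8]#[C:12]C`, is an alkyne with a methyl group on each of C8 and C12, the two carbons of its triple bond.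

The right side also holds two molecules. `C[c:1]1[cH:11][cH:4][c:9](C(F)(F)F)[cH:5][cH:10]1` is a benzene ring with its methyl group on C1 and its trifluoromethyl group on C9, at opposite ring positions. `C/[CH:8]=[CH:12]\C` is an alkene with one methyl group and one hydrogen on each of C8 and C12, the methyl groups cis as drawn.

H5 passes from C5 to C8: H5-C5 breaks and H5-C8 forms. H10 passes from C10 to C12: C10-H10 breaks and H10-C12 forms. C8-C12, a triple bond on the left, is a double bond on the right. C5-C10, C5-C9, C10-C1 and C11-C4, single in the diene, are bonds of the benzene ring, and C1-C11 and C4-C9, double in the diene, are bonds of that ring too.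

Reaction energies are differences between the separate, relaxed molecules of the two sides; all energies are electronic energies in the gas phase; the two levels differ in how the energy is computed, not in the structures: the geometries are those of B3LYP-D3(BJ)/def2-SVP. For this step the calculation gives a reaction energy of -38.8 kcal/mol at M06-2X/def2-TZVP and of -39.9 kcal/mol at ωB97M-V/def2-TZVP: the reaction energy shifts by -1.1 kcal/mol. For this class (46 counted steps), shifts run from -1.2 kcal/mol to -0.2 kcal/mol in eight cases of ten, with a median of -0.8 kcal/mol; this step, one of those counted, lies inside that span. With a further step of this class in hand, the reaction energy at ωB97M-V/def2-TZVP is estimated as the one at M06-2X/def2-TZVP less 0.8 kcal/mol, with a margin of 0.6 kcal/mol (how far that span reaches from its median); the margin is on the shift between the two levels alone, not on how accurate either level is; the margin, 0.6 kcal/mol, is more than half of the median's 0.8 kcal/mol: the rule tells which way the reaction energy shifts rather than by how much. For this step the rule yields -38.8 kcal/mol less 0.8 kcal/mol, that is -39.6 kcal/mol, against -39.9 kcal/mol at ωB97M-V/def2-TZVP; the two values lie 0.3 kcal/mol apart, inside the margin; the rule aside, 1.1 kcal/mol separates the value at M06-2X/def2-TZVP from the value at ωB97M-V/def2-TZVP.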